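I take the drawing as given: `C1(C=O)=CC[C@H]2[C@@](CCCC2(C)C)([C@@H]1C[CH:9]=[O:8])C.[OH:2][C:3]([C@@H]1CCC[N:10]1/[CH:4]=[CH:6]\C)=O>>[C@@H]12CC=C([C@@H](C[C@H:9]([OH:8])[C@@H:6](C)/[CH:4]=[N+:10]3\CCC[C@H]3[C:3]([O-:2])=O)[C@@]2(CCCC1(C)C)C)C=O`. The forecaster thought of a carbon-carbon bond forming between the two partners. In kind, the step is an addition of a proline enamine to an aldehyde. I read the structures now. C9 is the aldehyde carbon and carries O8. C6 and C4 share a double bond, and C4 sits on N10. H2 sits on O2 of the carboxylic acid. Two bonds form and one breaks: C9-C6 and O8-H2 form, H2-O2 breaks. C4-C6 turns into a single bond. N10-C4 becomes a double bond. C9-O8 turns into a single bond. In the product, N10 has a positive formal charge and O2 a negative one. I commit to that reading.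

Now the forecast. The forecaster thought that C6 would attack C9 and that the acid would deliver H2 to O8. It reasoned that a free negative oxygen beside a positive nitrogen would be very costly in the gas phase. The forecaster expected H2 to sit between O2 and O8 at the saddle point. It expected H2-O2 to be clearly stretched but unbroken. The forecaster reasoned that the aldehyde carbon would have to pyramidalize substantially before the proton moved. It judged that C9-C6 should be fairly tight. The forecaster reasoned that the electron-rich enamine and the open aldehyde carbon should keep the electronic barrier modest. It expected poorly stabilized charges in the gas phase to add cost. The cis placing of the methyl group and the nitrogen should add more, and the chain beside the aldehyde should add some too.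

Now the calculation. The source of both energies and geometries is OrbMol v2 (a neural network potential). The scale is gas-phase free energy (298 K, 1 atm, Grimme's treatment of low modes), from the complex of the two partners.

I want the height of the step. The saddle point stands at a barrier that comes to 16.3 kcal/mol. The blind guess of 14.0 kcal/mol for the barrier turned out 2.3 kcal/mol too low. The product side comes with a reaction energy that comes to 5.1 kcal/mol between the two end minima. Only one starting conformer and arrangement of the partners was followed.

Bond orders come next. GFN2-xTB gave the Wiberg bond orders. The new carbon-carbon link shows a C9-C6 bond order of 0.45 in the transition state. The enamine unit shows a C4-C6 bond order of 1.34 and an N10-C4 bond order of 1.43. The aldehyde unit shows a C9-O8 bond order of 1.41. The hydrogen in transit shows an O8-H2 bond order of 0.21 and an H2-O2 bond order of 0.63. The carboxyl group shows an O2-C3 bond order of 1.26.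

Now the distances, one bond at a time. The new carbon-carbon bond has a C9-C6 length of 1.95 Å in the transition state. The guess of 2.00 Å for C9-C6 turned out 0.05 Å too long. The product has C9-C6 of length 1.57 Å at the path's end.

I turn to the oxygen that receives the hydrogen. The saddle point has O8-H2 of length 1.42 Å at the transition state. The product has an O8-H2 length of 0.99 Å at the path's product end.

That leaves the bond that breaks. The reactant has H2-O2 of length 0.98 Å at the reactant end. The saddle point has an H2-O2 separation of 1.06 Å at the saddle. The forecast of 1.15 Å for H2-O2 turned out 0.09 Å too long. The potential mimics ωB97M-V in def2-TZVPD. A fit to DFT on related steps lowered the energy of the saddle point by three tenths of a kcal/mol.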